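Question: for the ring closure `CC(C)(C)[C:3](/[CH:7]=[CH:2]\[CH:4]=[CH2:6])=[O:8]>>CC(C)(C)[C:3]1=[CH:7][CH:2]=[CH:4][CH2:6][O:8]1`, what does a forecast made from the structures alone say about the barrier, the length of the new bond and the look of the transition state, and what does the calculation give for each?

The forecaster could see the two drawn structures, the list of bonds that change, and the level and medium asked for. It could see no energy, no geometry and no bond order. The open dienone `[CH2:6]=[CH:4]/[CH:2]=[CH:7]\[C:3](=[O:8])C(C)(C)C` carries a chain of six labelled atoms, O8, C3, C7, C2, C4 and C6, with a tert-butyl group on C3. In the product `CC(C)(C)[C:3]1=[CH:7][CH:2]=[CH:4][CH2:6][O:8]1` these atoms make up a six-membered ring. The one new bond is C6-O8, which forms. As drawn, C4-C2 rises to a double bond and C7-C3 rises to a double bond. C6-C4 drops to a single bond, C2-C7 drops to a single bond, and C3-O8 drops to a single bond.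

The forecaster reasoned that the chain would have to coil up before its ends could meet. It assumed that the lowest minimum of the reactant would be an extended shape, so that part of the barrier should be the cost of this coiling. The tert-butyl group was expected to push the barrier up slightly. The forecaster thought that a closure onto oxygen should be easier than one between two carbon ends, since it mistakenly judged the carbonyl double bond to be the weaker kind, when that bond is in fact stronger than a carbon-carbon double bond. For C6-O8 at the saddle point the forecaster expected a bond still clearly stretched beyond its final length. The forecaster judged the closure to be close to thermoneutral, and it concluded that the transition state would be central.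

Now the calculation, beginning with the geometry. The optimised saddle point has a single imaginary frequency of 448i cm-1, and the path has a single stage. It shows a C6-O8 distance of 1.95 Å at the transition state, to be set against a C6-O8 distance of 1.43 Å at the product end of the path. On this length, the blind forecast of 2.03 Å for C6-O8 at the transition state is 0.08 Å longer than the calculated value and counts as a hit.

Next the height of the climb. As a convention, barriers are counted from the reactant at its lowest located minimum; unless something else is named they are given in electronic energy, in the gas phase, at ωB97M-V/def2-TZVP//B3LYP-D3(BJ)/def2-SVP. The closure is found to have a barrier of 22.8 kcal/mol in electronic energy above the reactant at its lowest located minimum at ωB97M-V/def2-TZVP//B3LYP-D3(BJ)/def2-SVP in the gas phase. The blind forecast of 24.0 kcal/mol for the barrier in electronic energy above the reactant at its lowest located minimum at ωB97M-V/def2-TZVP//B3LYP-D3(BJ)/def2-SVP in the gas phase lies 1.2 kcal/mol over the calculated value and counts as a hit. The two sides of the equation are separated by a -2.7 kcal/mol reaction energy in electronic energy between the separate, relaxed molecules of the two sides at ωB97M-V/def2-TZVP//B3LYP-D3(BJ)/def2-SVP in the gas phase.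

What remains is how far the bonds have come at the saddle point. For this, by bond order is meant the Wiberg bond order in the IAO basis, by charge the IAO charge, at B3LYP-D3(BJ)/def2-SVP. The new bond stands at a C6-O8 bond order of 0.39 at the transition state, and C6-O8 has made 39% of its change in bond order. Along the carbon chain the calculation finds a C6-C4 bond order of 1.42, a C4-C2 bond order of 1.41 and a C2-C7 bond order of 1.42. At the carbonyl end there are a C7-C3 bond order of 1.28 and a C3-O8 bond order of 1.53. Regarding the position on the path, the blind forecast that the transition state would be central does not hold: this is an early transition state.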